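How much does the barrier of this step depend on the kind of calculation behind it?

Start with the groups, as the drawing shows them: `F/[CH:8]=[CH:3]\[CH:2]=[CH:6]/[CH:7]=[CH2:9]>>F[C@@H:8]1[CH2:9][CH:7]=[CH:6][CH:2]=[CH:3]1`. The open chain carries one substituent, a fluorine on C8, and that carbon also bears one hydrogen. C8 is one terminus of the chain. The other terminus, C9, is a methylene end with two hydrogens and no substituent. As drawn, from left to right, this step is a 6 pi electrocyclic ring closure.

Between the two termini lie C3, C2, C6 and C7, each with one hydrogen. The reactant has three double bonds in a row, linked by single bonds: C3-C8, C6-C2 and C9-C7 are double, while C2-C3 and C7-C6 are single. The middle double bond, C6-C2, is drawn cis, with C3 and C7 on the same side of it. The fluorine is drawn cis to C2 across C3-C8.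

Now go through the changes. One bond forms: C9-C8, a new carbon-carbon bond between the two termini, so a ring closes. C9-C7 drops to a single bond. C6-C2 drops to a single bond, and so does C3-C8. C7-C6 rises to a double bond, and C2-C3 rises to a double bond. Every hydrogen and the fluorine stay on their carbons.

What is new in the product, `F[C@H:8]1[CH:3]=[CH:2][CH:6]=[CH:7][CH2:9]1`, is the six-membered carbon ring. In it, C8 bears the fluorine, one hydrogen and the ring neighbours C3 and C9, and it is now a stereocentre, drawn as one configuration. C9 is a ring methylene between C8 and C7.

Both barriers are electronic energies in the gas phase, counted from the reactant at its lowest located minimum, on geometries from B3LYP-D3(BJ)/def2-SVP. +1.1 kcal/mol: by so much this step's barrier moves from B3LYP-D3(BJ)/def2-SVP, 31.3 kcal/mol, to B3LYP-D3(BJ)/def2-TZVP, 32.4 kcal/mol. Over 171 steps of the class, computed alike, that change has a median of +0.6 kcal/mol; its middle eight tenths run from +0.1 kcal/mol to +1.0 kcal/mol: this step lies over the upper end of that span. Add the class's median to a barrier at B3LYP-D3(BJ)/def2-SVP: in eight of ten or more of these steps the sum lay within 0.5 kcal/mol of the barrier at B3LYP-D3(BJ)/def2-TZVP; on a next step of the class allow for as much. For this step the sum is 31.9 kcal/mol and the barrier at B3LYP-D3(BJ)/def2-TZVP 32.4 kcal/mol: 0.5 kcal/mol apart, within the allowance.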